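Student: In `CC(=O)[C:4]#[N+:7][O-:9].O=[N+]([O-])/[CH:6]=[CH:3]/C(F)(F)F>>CC(=O)[C:4]1=[N:7][O:9][C@H:6]([N+](=O)[O-])[C@H:3]1C(F)(F)F`, which bonds have to be made and which broken, and what ends up on the atoms C4, N7, O9, C6 and C3?

Tutor: Two bonds have to be made, C4-C3 and O9-C6, and none has to be broken outright. The step drawn here, read from left to right, is a 1,3-dipolar cycloaddition of a nitrile oxide to an alkene. Start with the left side. The molecule `CC(=O)[C:4]#[N+:7][O-:9]` is the nitrile oxide: a chain of C4, N7 and O9, with a triple bond C4-N7, a positive formal charge on N7 and a negative one on O9. C4 carries an acetyl group, joined through its carbonyl carbon. Its partner `O=[N+]([O-])/[CH:6]=[CH:3]/C(F)(F)F` is the alkene, with C3 and C6 joined by a double bond that is drawn trans. C6 carries a nitro group and one hydrogen; C3 carries a trifluoromethyl group and one hydrogen. On the right stands a single molecule, `CC(=O)[C:4]1=[N:7][O:9][C@H:6]([N+](=O)[O-])[C@H:3]1C(F)(F)F`, with a five-membered ring running C4, N7, O9, C6, C3 and back to C4. The new bond C4-C3 joins the nitrile oxide carbon to the alkene carbon bearing the trifluoromethyl group. The new bond O9-C6 joins the oxygen to the alkene carbon bearing the nitro group. C3-C6 drops to a single bond. C4-N7 drops to a double bond, the one double bond in the ring. N7 and O9 carry no formal charge on the right side. C6 and C3 are stereocentres in the product, each drawn with a defined configuration.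

Electronic energies in the gas phase are used throughout; the geometries come from B3LYP-D3(BJ)/def2-SVP and stay the same at both levels; a reaction energy is the difference between the separate, relaxed molecules of the two sides. The reaction energy of this step is -47.3 kcal/mol at B3LYP-D3(BJ)/def2-SVP, -41.0 kcal/mol at B3LYP-D3(BJ)/def2-TZVP, a shift of +6.3 kcal/mol. Over 1,539 counted steps of this class, the shift has a median of +4.4 kcal/mol, eight of ten from +3.3 kcal/mol to +5.6 kcal/mol; this step is among those counted and lies over that span. With a further step of this class in hand, its reaction energy at B3LYP-D3(BJ)/def2-SVP plus 4.4 kcal/mol stands for the one at B3LYP-D3(BJ)/def2-TZVP, allowing 1.2 kcal/mol, as far as that span reaches from the median; that margin is on the change of level alone. Worked on this step, -47.3 kcal/mol plus 4.4 kcal/mol makes -42.9 kcal/mol; the value computed at B3LYP-D3(BJ)/def2-TZVP is -41.0 kcal/mol, 1.9 kcal/mol away, outside the margin. On the same geometries the more reliable ωB97M-V/def2-TZVP gives this step a reaction energy of -54.2 kcal/mol.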